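On seeing `[CH3:1][OH:6].C[C:3](COC(F)(F)F)=[O:9]>>[CH2:1]=[O:6].C[C@H:3](COC(F)(F)F)[OH:9]`, the forecaster pictured both hydrogens in flight at once. As drawn, from left to right, this step is an uncatalysed transfer of two hydrogens from an alcohol to a carbonyl group. Partner A is `[CH3:1][OH:6]`, which bears C1, H1, O6 and H6, and partner B is `C[C:3](=[O:9])COC(F)(F)F`, which bears C3 and O9.

Read from the drawing, C1 carries H1 and O6, and O6 carries H6. C3 carries O9, a methyl group and a methylene linked through oxygen to a trifluoromethyl group. The H1-C1 and O6-H6 bonds break, while H1-C3 and H6-O9 form. C1-O6 rises to a double bond and C3-O9 drops to a single bond.

What should such a step cost? The forecaster reasoned that no metal or acid was there to polarize the carbonyl group. The whole burden of activating it would fall on the incoming proton. A hydride shift between a carbon-hydrogen bond and a carbonyl carbon was thought to be costly in itself. The forecaster concluded that the step would be an expensive one.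

Where along the path should the saddle point lie? The forecaster judged partner A to be a poor source of hydride. It expected the product side to lie above the reactant side, because the carbonyl compound formed from partner A would be unstabilized. The forecaster reasoned that an uphill step would place the transition state toward the product side. The forming bonds should then be relatively advanced at that point. The forecaster concluded that the transition state would be late.

How high is the climb in the calculation? Unless something else is named, an energy here is an enthalpy at ωB97M-V/def2-TZVP on geometries from B3LYP-D3(BJ)/def2-SVP in the gas phase, and a barrier is counted from the separated molecules. One account splits the climb into the work of bending each molecule into its shape at the saddle point and what the two bent molecules then gain from each other. The 49.8 kcal/mol of electronic energy to distort partner A, the 18.3 kcal/mol of electronic energy to distort partner B and the electronic interaction energy of -45.6 kcal/mol between them add up to the barrier of 22.5 kcal/mol in electronic energy above the separated molecules at B3LYP-D3(BJ)/def2-SVP in the gas phase. The calculation arrives at a barrier in enthalpy above the separated molecules at ωB97M-V/def2-TZVP//B3LYP-D3(BJ)/def2-SVP in the gas phase that comes to 28.0 kcal/mol. The blind forecast of 40.0 kcal/mol for the barrier in enthalpy above the separated molecules at ωB97M-V/def2-TZVP//B3LYP-D3(BJ)/def2-SVP in the gas phase was 12.0 kcal/mol too high.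

And the two sides of the reaction as a whole? The step carries a reaction energy in enthalpy between the separate, relaxed molecules of the two sides at ωB97M-V/def2-TZVP//B3LYP-D3(BJ)/def2-SVP in the gas phase that comes to 5.0 kcal/mol.

What do the moving hydrogens look like at the saddle point? The computed path sets out from an H1-C1 distance of 1.11 Å at the reactant end of the path and an O6-H6 distance of 0.97 Å. Take H1, bonded to C1 on one side of the reaction and to C3 on the other. The optimised structure has an H1-C1 distance of 1.34 Å at the transition state and an H1-C3 distance of 1.34 Å. The forecast of 1.32 Å for H1-C3 was 0.02 Å too short, which counts as a hit. H6 passes from O6 to O9. Here the geometry shows an O6-H6 distance of 1.21 Å and an H6-O9 distance of 1.17 Å. The forecast of 1.12 Å for H6-O9 was 0.05 Å too short, which counts as a hit.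

Which pair of frontier orbitals lies closer across the two molecules? By bond order is meant the Wiberg bond order in the IAO basis, by charge the IAO charge, at B3LYP-D3(BJ)/def2-SVP. The gap from the HOMO of partner B to the LUMO of partner A at B3LYP-D3(BJ)/def2-SVP, 8.8 eV, is larger than the gap from the HOMO of partner A to the LUMO of partner B at B3LYP-D3(BJ)/def2-SVP, 6.3 eV. As for the charge between them, partner A has given up 0.21 e of charge at the transition state, and partner B has taken up 0.21 e of charge at the transition state.

How far have the bonds gone in changing their order? The pair that forms has H1-C3 with a bond order of 0.45 at the transition state and H6-O9 with a bond order of 0.46. The pair that breaks has H1-C1 with a bond order of 0.47 and O6-H6 with a bond order of 0.42. The two carbon-oxygen bonds show C1-O6 with a bond order of 1.35 and C3-O9 with a bond order of 1.28. Counted as progress from one end of the path to the other, the four forming and breaking bonds have made 51% of their change in bond order on average. The blind forecast that the transition state would be late does not hold: the transition state is central.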